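A: Two bonds are at stake in `Brc1ccc(C[S@@H+:8][SiH2-:6])cc1>>Brc1ccc(C[S:8][SiH3:6])cc1`: Si6-H8 forms and S8-H8 breaks. As drawn, from left to right, this step is a shift of a hydrogen from sulfur to silicon in the Lewis adduct of a silylene with a single thiol molecule, the second half of the insertion into the S-H bond, computed in the gas phase.

B: What stands on the reacting atoms?

A: S8 carries H8, Si6 and a methylene group, and that methylene leads to a benzene ring with bromine para to it. Si6 carries two further hydrogens. As drawn, S8 bears a formal plus charge and Si6 a formal minus charge; on the product side both atoms are neutral, and Si6 has three hydrogens. Si6 and S8 stay bonded on both sides.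

B: So a hydrogen has to travel between two neighbouring atoms. What do we ask of the saddle point?

A: How long are the two bonds there, how far has each come, and where does it lie between the two ends? In what comes, bond orders are Wiberg bond orders in the IAO basis and charges are IAO charges, at B3LYP-D3(BJ)/def2-SVP.

B: What are the distances at the two ends?

A: The hydrogen starts with an S8-H8 distance of 1.36 Å at the reactant end of the path and finishes with an Si6-H8 distance of 1.49 Å at the product end of the path.

B: And between them?

A: The optimised saddle point has a single imaginary frequency of 852i cm-1 and Si6-H8 at 1.68 Å and S8-H8 at 1.60 Å at the transition state.

B: Which of the two bonds has come further?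

A: The structure carries Si6-H8 with a bond order of 0.51 and S8-H8 with a bond order of 0.46. Si6-H8 stands at 55% of its change in bond order, and S8-H8 stands at 54% of its change in bond order. Si6-H8 and S8-H8 are about equally far along at the transition state.

B: Where does that place the saddle point along the path?

A: This is a central transition state, and along the path the bonds change in one stage.

B: What about Si6-S8, drawn single on both sides?

A: The calculation has Si6-S8 with a bond order of 0.78 at the transition state.

B: How does charge sit on the two heavy atoms on the way there?

A: The reactant carries -0.08 e on Si6 at the reactant end of the path and 0.21 e on S8. Next stand 0.16 e on Si6 at the transition state and -0.02 e on S8.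

B: How high is the barrier?

A: Unless the sentence names something else, read every energy as electronic energy at ωB97M-V/def2-TZVP on geometries from B3LYP-D3(BJ)/def2-SVP in the gas phase and every barrier as measured from the minimum at the reactant end of the path. In the calculation, keeping the structures of the saddle point and of the minima on both sides as B3LYP-D3(BJ)/def2-SVP gave them, the barrier in electronic energy above the minimum at the reactant end of the path in the gas phase is 14.7 kcal/mol at B3LYP-D3(BJ)/def2-SVP, 16.3 kcal/mol at B3LYP/6-31G(d), 15.7 kcal/mol at B3LYP-D3(BJ)/def2-TZVP, 15.0 kcal/mol at PBE0-D3(BJ)/def2-TZVP and 18.5 kcal/mol at ωB97M-V/def2-TZVP.

B: And with a continuum around the molecule?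

A: At B3LYP-D3(BJ)/def2-SVP, in electronic energy, the SMD (solvation model based on density) continuum model of acetonitrile in place of the gas phase raises the barrier, counted from the reactant at its lowest located minimum, by 3.9 kcal/mol.

B: Where does the step end?

A: The path closes with a -46.4 kcal/mol reaction energy between the minima at the two ends of the path, in electronic energy at ωB97M-V/def2-TZVP//B3LYP-D3(BJ)/def2-SVP in the gas phase.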